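In the reactant `CCO[C:5](/[CH:7]=[N:4]/C)=[CH:6]/[O:9][C:8](C)=O`, an acetyl group sits on O9, a methyl group sits on N4, and an ethoxy group sits on C5, the carbon joined to both C6 and C7. The product is `CCO/[C:5](=[CH:7]/[N:4](C)[C:8](C)=O)[CH:6]=[O:9]`. As drawn, from left to right, this step is a 1,5-shift of an acyl group from oxygen to nitrogen.

The reactant is an enol ester and an imine in one molecule. O9 links C8, the carbonyl carbon of the acetyl group, to C6; C6 shares a double bond with C5 and bears one hydrogen; C7 bears one hydrogen and shares a double bond with N4. The product is an aldehyde and an amide in one molecule. C6 is now the aldehyde carbon, with O9 as its oxygen, and N4 is the amide nitrogen, bonded to C7, C8 and its methyl group, with no hydrogen on it. On the product side, N4-C8 is the new bond and O9-C8 is gone: C8 passes from O9 to N4. C6-O9 rises to a double bond, and C5-C6 drops to a single bond. C7-C5 rises to a double bond, and N4-C7 drops to a single bond.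

By reaction energy is meant the difference between the reactant and the product, each at its lowest located minimum; the geometries come from B3LYP-D3(BJ)/def2-SVP and stay the same at both levels; the energies are electronic, in the gas phase. The reaction energy of this step is -7.6 kcal/mol at B3LYP-D3(BJ)/def2-SVP, -6.2 kcal/mol at B3LYP-D3(BJ)/def2-TZVP; the shift is +1.4 kcal/mol. Within the class, over 156 counted steps, the same change of level shifts the reaction energy by +1.5 kcal/mol in the median, by +0.6 kcal/mol to +2.4 kcal/mol in eight of ten; this step is among those counted and lies inside that span. For a further step of this class, the reaction energy at B3LYP-D3(BJ)/def2-TZVP is estimated as the one at B3LYP-D3(BJ)/def2-SVP plus 1.5 kcal/mol, usually to within 0.9 kcal/mol (how far that span reaches from its median); the margin tells how well the one level can stand in for the other in this class, not how accurate either is. Applied to this step, the rule turns -7.6 kcal/mol into -6.1 kcal/mol (plus 1.5 kcal/mol); the value computed at B3LYP-D3(BJ)/def2-TZVP is -6.2 kcal/mol, a gap of 0.1 kcal/mol, inside the margin.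

How often such an estimate holds was counted on some computed cases of the class; for further cases it may hold less often.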